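`O=[c:3]1[o:4][c:1](-c2ccccc2)[n:6][n:9]1-c1ccco1`

Question: how high is the barrier of the step below, and what does that number depend on? The reactant holds a five-membered ring. A phenyl group sits on C1, a furyl group sits on N9, and C3 carries the carbonyl oxygen. Within the ring, O4 joins C1 to C3, and N6 joins C1 to N9. The step as drawn is `O=[c:3]1[o:4][c:1](-c2ccccc2)[n:6][n:9]1-c1ccco1>>O=[C:3]=[O:4].c1ccc([C:1]#[N+:6][N-:9]c2ccco2)cc1`. The step drawn here, read from left to right, is a loss of carbon dioxide from a 1,3,4-oxadiazol-2(3H)-one to a nitrile imine. C1-O4 breaks, N9-C3 breaks, C1-N6 rises to a triple bond in the nitrile imine, and C3-O4 rises to a double bond in the carbon dioxide.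

The forecaster reasoned that the ring was well bonded. It argued that the very stable carbon dioxide would be offset by a reactive nitrile imine that had lost the ring's delocalization and two sigma bonds. From the structures one would expect the step to be clearly uphill in electronic energy. The forecaster inferred that the barrier should lie well above the reaction energy.

For the numbers, barriers are counted from the reactant at its lowest located minimum; unless something else is named they are given in electronic energy, in the gas phase, at ωB97M-V/def2-TZVP//B3LYP-D3(BJ)/def2-SVP. The calculation gives a 57.8 kcal/mol barrier in electronic energy above the reactant at its lowest located minimum at ωB97M-V/def2-TZVP//B3LYP-D3(BJ)/def2-SVP in the gas phase. The blind forecast of 38.0 kcal/mol for the barrier in electronic energy above the reactant at its lowest located minimum at ωB97M-V/def2-TZVP//B3LYP-D3(BJ)/def2-SVP in the gas phase was 19.8 kcal/mol too low. A second starting point gives a 57.8 kcal/mol barrier in electronic energy above the minimum at the reactant end of the path at ωB97M-V/def2-TZVP//B3LYP-D3(BJ)/def2-SVP in the gas phase.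

The geometries can stay while the method of the energy changes. With the saddle point and the minima on both sides kept as optimised at B3LYP-D3(BJ)/def2-SVP, the barrier in electronic energy above the reactant at its lowest located minimum in the gas phase comes to 50.7 kcal/mol at B3LYP-D3(BJ)/def2-SVP, 51.3 kcal/mol at B3LYP/6-31G(d), 55.8 kcal/mol at M06-2X/6-311+G(d,p), 55.8 kcal/mol at PBE0-D3(BJ)/def2-TZVP and 57.8 kcal/mol at ωB97M-V/def2-TZVP. Taking the comparisons in turn, in electronic energy in the gas phase, the change from B3LYP-D3(BJ)/def2-SVP to B3LYP/6-31G(d)//B3LYP-D3(BJ)/def2-SVP moves the barrier, counted from the reactant at its lowest located minimum, by 0.6 kcal/mol, which counts as about the same. Next, in electronic energy in the gas phase, the change from B3LYP-D3(BJ)/def2-SVP to M06-2X/6-311+G(d,p)//B3LYP-D3(BJ)/def2-SVP raises the barrier, counted from the reactant at its lowest located minimum, by 5.1 kcal/mol. For the third comparison, in electronic energy in the gas phase, the change from B3LYP-D3(BJ)/def2-SVP to PBE0-D3(BJ)/def2-TZVP//B3LYP-D3(BJ)/def2-SVP raises the barrier, counted from the reactant at its lowest located minimum, by 5.1 kcal/mol.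

The continuum models come last. For the first solvent, going from the gas phase to a conductor-like polarizable continuum model of acetonitrile at B3LYP-D3(BJ)/def2-SVP, in electronic energy, lowers the barrier, counted from the reactant at its lowest located minimum, by 1.9 kcal/mol, and going from the gas phase to the SMD (solvation model based on density) continuum model of acetonitrile at B3LYP-D3(BJ)/def2-SVP, in electronic energy, lowers the barrier, counted from the reactant at its lowest located minimum, by 1.6 kcal/mol. For the second solvent, going from the gas phase to a conductor-like polarizable continuum model of toluene at B3LYP-D3(BJ)/def2-SVP, in electronic energy, moves the barrier, counted from the reactant at its lowest located minimum, by 1.0 kcal/mol, which counts as about the same, and going from the gas phase to the SMD (solvation model based on density) continuum model of toluene at B3LYP-D3(BJ)/def2-SVP, in electronic energy, moves the barrier, counted from the reactant at its lowest located minimum, by 0.8 kcal/mol, which counts as about the same.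

What remains is where the step leads. The step has a 39.9 kcal/mol reaction energy in electronic energy between the minima at the two ends of the path at ωB97M-V/def2-TZVP//B3LYP-D3(BJ)/def2-SVP in the gas phase. It also has a 32.8 kcal/mol reaction energy in electronic energy between the minima at the two ends of the path at B3LYP-D3(BJ)/def2-SVP in the gas phase. Its products, apart, give a 44.6 kcal/mol reaction energy in electronic energy between the separate, relaxed molecules of the two sides at ωB97M-V/def2-TZVP//B3LYP-D3(BJ)/def2-SVP in the gas phase. The blind forecast of 17.0 kcal/mol for the reaction energy in electronic energy between the separate, relaxed molecules of the two sides at ωB97M-V/def2-TZVP//B3LYP-D3(BJ)/def2-SVP in the gas phase was 27.6 kcal/mol too low.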